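Question: for the step `CC(C)/[C:10]([CH-:1][N+:7](C)=[CH2:3])=[C:2](\C)[CH3:6]>>CC(C)/[C:10](=[CH:1]/[N:7](C)[CH3:3])[C:2](C)=[CH2:6]`, how high is the barrier at the level of the geometry, and what do other levels give for the same saddle point?

The bond to be made is H6-C3 and the bond to be broken is H6-C6. The step drawn here, read from left to right, is a [1,6] shift of hydrogen from a methyl group, cis to the dipole on the far carbon of the vinyl group, to the methylene end of a vinyl azomethine ylide, giving an N-methyl-1-aminodiene. H6 starts on C6, a methyl carbon attached to C2, and ends on C3, the methylene carbon attached to N7. Between these two carbons the chain runs from C6 through C2, C10, C1 and N7 to C3. C2 also carries a second methyl group, C10 an isopropyl group and N7 a methyl group, and all three stand unchanged on both sides of the arrow. The reactant is drawn with a negative formal charge on C1 and a positive one on N7, and the product is drawn with neither. The drawn bonds along the chain change as well: C6-C2 rises to a double bond, C2-C10 drops to a single bond, C10-C1 rises to a double bond and N7-C3 drops to a single bond.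

What does it cost to carry H6 across to C3? Where does the product lie relative to the reactant? And how much do these two numbers differ from level to level? The saddle point and the minima on both sides were optimised at B3LYP-D3(BJ)/def2-SVP, and each further level here is a single point on those geometries.

Unless the sentence names something else, read every energy as electronic energy at B3LYP-D3(BJ)/def2-SVP in the gas phase and every barrier as measured from the reactant at its lowest located minimum. Moving H6 from C6 to C3 costs a 4.0 kcal/mol barrier above the reactant at its lowest located minimum, in electronic energy at B3LYP-D3(BJ)/def2-SVP in the gas phase. For the step as a whole, the calculation arrives at a reaction energy of -21.6 kcal/mol between the reactant and the product, each at its lowest located minimum, in electronic energy at B3LYP-D3(BJ)/def2-SVP in the gas phase.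

Take B3LYP/6-31G(d) next. Here the step has a 4.2 kcal/mol barrier above the reactant at its lowest located minimum, in electronic energy at B3LYP/6-31G(d)//B3LYP-D3(BJ)/def2-SVP in the gas phase. The two ends of the step are separated by a reaction energy of -23.2 kcal/mol between the reactant and the product, each at its lowest located minimum, in electronic energy at B3LYP/6-31G(d)//B3LYP-D3(BJ)/def2-SVP in the gas phase. With B3LYP-D3(BJ)/def2-SVP as the reference, B3LYP/6-31G(d)//B3LYP-D3(BJ)/def2-SVP moves the barrier, counted from the reactant at its lowest located minimum, by no more than 0.2 kcal/mol, in electronic energy in the gas phase: the two values count as about the same.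

Now PBE0-D3(BJ)/def2-TZVP. The same saddle point now stands at a 4.5 kcal/mol barrier above the reactant at its lowest located minimum, in electronic energy at PBE0-D3(BJ)/def2-TZVP//B3LYP-D3(BJ)/def2-SVP in the gas phase. Reactant and product are linked by a reaction energy of -20.5 kcal/mol between the reactant and the product, each at its lowest located minimum, in electronic energy at PBE0-D3(BJ)/def2-TZVP//B3LYP-D3(BJ)/def2-SVP in the gas phase. With B3LYP-D3(BJ)/def2-SVP as the reference, PBE0-D3(BJ)/def2-TZVP//B3LYP-D3(BJ)/def2-SVP moves the barrier, counted from the reactant at its lowest located minimum, by no more than 0.5 kcal/mol, in electronic energy in the gas phase: the two values count as about the same.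

The remaining level is M06-2X/def2-TZVP. The saddle point comes out with a 7.5 kcal/mol barrier above the reactant at its lowest located minimum, in electronic energy at M06-2X/def2-TZVP//B3LYP-D3(BJ)/def2-SVP in the gas phase. The step as a whole has a reaction energy of -23.4 kcal/mol between the reactant and the product, each at its lowest located minimum, in electronic energy at M06-2X/def2-TZVP//B3LYP-D3(BJ)/def2-SVP in the gas phase. With B3LYP-D3(BJ)/def2-SVP as the reference, M06-2X/def2-TZVP//B3LYP-D3(BJ)/def2-SVP gives a barrier, counted from the reactant at its lowest located minimum, that is 3.5 kcal/mol higher, in electronic energy in the gas phase.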